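Before any numbers, look at what sits on the atoms that react. In `C[N+:3](=[CH2:2])[N-:5]C(=O)C(F)(F)F`, C2 is a bare methylene end, double-bonded to N3. N3 carries a methyl group and the formal positive charge. N5, bonded to N3, carries the formal negative charge and a trifluoroacetyl group, so a carbonyl sits right next to that nitrogen. In `COC(=O)[CH:7]=[CH2:6]`, C7 holds one hydrogen and the methyl ester, and C6 is a bare methylene end, double-bonded to C7. So each partner has one bare methylene end and one end that bears a carbonyl group.

The step as drawn runs `C[N+:3](=[CH2:2])[N-:5]C(=O)C(F)(F)F.COC(=O)[CH:7]=[CH2:6]>>COC(=O)[C@H:7]1[CH2:2][N:3](C)[N:5](C(=O)C(F)(F)F)[CH2:6]1`.

As drawn, from left to right, this step is a 1,3-dipolar cycloaddition of an azomethine imine to an alkene.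

Read off the two sides, C2-C7 forms and N5-C6 forms, so the carbon end of one partner goes to the ester-bearing carbon and the nitrogen end goes to the bare methylene. C2-N3 drops to a single bond and C7-C6 drops to a single bond. The two nitrogens stay bonded to each other, the formal charges are gone, and the drawn product `COC(=O)[C@H]1CN(C)N(C(=O)C(F)(F)F)C1` is a five-membered ring with the methyl ester on one ring carbon, the trifluoroacetyl group on one ring nitrogen and the methyl group on the other. The transition state in the calculation is endo, with the ester carbonyl s-cis to the reacting C7-C6 double bond.

What follows is electronic energy at B3LYP-D3(BJ)/def2-SVP in the gas phase, with each barrier counted from the complex of the two partners, wherever nothing else is named. The bond orders are of Wiberg's kind, in the IAO basis.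

The atoms to watch along the path are C2 with C7 and N5 with C6, the two pairs that end up bonded. At 3% of the stretch of the path in which the bonds change, the electronic energy at B3LYP-D3(BJ)/def2-SVP in the gas phase is 4.2 kcal/mol above the complex of the two partners, with C2-C7 at 2.81 Å (bond order 0.05), N5-C6 at 2.62 Å (0.07).

Where on the way does the transition state lie? The transition state comes at 49% of the stretch of the path in which the bonds change.

How high is that transition state? The calculation gives an 11.0 kcal/mol barrier in electronic energy above the complex of the two partners at B3LYP-D3(BJ)/def2-SVP in the gas phase. Beside it stands a 13.9 kcal/mol barrier in electronic energy above the complex of the two partners at ωB97M-V/def2-TZVP//B3LYP-D3(BJ)/def2-SVP in the gas phase.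

How far have the two forming bonds come at the transition state? At the transition state the two forming bonds stand, on average, at 36% of their change in bond order; under 40% counts as early and over 60% as late, so it is early; the per cent of the stretch measures something else, the place on the way. Along the path the bonds change in one stage.

Keep watching C2-C7 and N5-C6. At 96% of the stretch of the path in which the bonds change, the electronic energy at B3LYP-D3(BJ)/def2-SVP in the gas phase is 17.2 kcal/mol below the complex of the two partners, with C2-C7 at 1.63 Å (bond order 0.91), N5-C6 at 1.64 Å (0.87). At 96% of that stretch the path is not yet at its end: the energy there lies 13.7 kcal/mol above the minimum at the product end of the path. The calculation finds a reaction energy that comes to -30.9 kcal/mol in electronic energy between the minima at the two ends of the path at B3LYP-D3(BJ)/def2-SVP in the gas phase.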